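Start with what sits at the ring: one ring carbon carries a methyl group and a formyl group, and its neighbour carries an ortho-chlorophenyl group, as drawn here: `C[C@:2]1([CH:6]=O)[CH:9]=[CH:1][CH:7]=[C:4]1c1ccccc1Cl>>C[C:2]1=[C:4](c2ccccc2Cl)[CH:7]=[CH:1][C@@H:9]1[CH:6]=O`. As drawn, from left to right, this step is a [1,5]-sigmatropic shift of an acyl group around a cyclopentadiene ring.

The reactant has a ring of five carbons. C2 is its one saturated carbon, with four carbon neighbours: the methyl group, the formyl carbon C6, and the ring carbons C4 and C9. C4 bears the ortho-chlorophenyl group, with the chlorine on the aryl carbon next to the one bound to C4. C4 is double-bonded to C7, which bears a hydrogen. C9, the other ring neighbour of C2, bears a hydrogen and is double-bonded to C1, which bears a hydrogen too. The single bond C1-C7 links the two ring double bonds. C6 bears a hydrogen and a doubly bonded oxygen, and the formyl group stays whole on both sides of the arrow.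

The formyl group changes its ring carbon: C6-C2 breaks and C6-C9 forms. Around the ring, C2-C4 rises to a double bond and C1-C7 rises to a double bond, while C9-C1 drops to a single bond and C7-C4 drops to a single bond. The product has C9 as its saturated ring carbon, bearing the formyl group and a hydrogen, and C2, with its methyl group, is now double-bonded to C4, with its aryl group.

Geometries from B3LYP-D3(BJ)/def2-SVP; on them electronic energies in the gas phase, barriers from the reactant at its lowest located minimum. +0.5 kcal/mol: by so much this step's barrier moves from B3LYP/def2-SVP, 12.8 kcal/mol, to B3LYP-D3(BJ)/def2-SVP, 13.3 kcal/mol. Among the 60 steps of its class computed alike the median move is +0.3 kcal/mol; between -0.4 kcal/mol and +1.2 kcal/mol lie eight of ten: this step lies inside that span. The class's median move, +0.3 kcal/mol, is small: what counts on a next step of this class computed alike is the allowance: the barrier at B3LYP/def2-SVP with the median added came within 0.9 kcal/mol of the barrier at B3LYP-D3(BJ)/def2-SVP in eight of ten or more of these steps. Held against this step: the sum, 13.1 kcal/mol, lies 0.2 kcal/mol from the barrier at B3LYP-D3(BJ)/def2-SVP, 13.3 kcal/mol: inside the allowance.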